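Student: What does the step `COC(=O)CS(=O)(=O)[N:5]=[S@@:7](C)[CH2:1][CH3:6]>>[CH2:6]=[CH2:1].COC(=O)CS(=O)(=O)[NH:5][S:7]C` do, and how far does its barrier depend on the kind of calculation?

Tutor: One bond has to be made and two have to be broken: H6-N5 forms, H6-C6 breaks and C1-S7 breaks. As drawn, from left to right, this step is a syn elimination of a sulfilimine over five centres, the nitrogen taking the beta hydrogen, giving an alkene and a sulfenamide. Start with the reactant, `COC(=O)CS(=O)(=O)[N:5]=[S@@:7](C)[CH2:1][CH3:6]`. Its sulfur, S7, is a stereocentre as drawn and carries a methyl group, an ethyl group and a double bond to N5. The ethyl group is attached through its methylene carbon, C1, and its terminal methyl carbon, C6, bears H6 among its three hydrogens. N5 carries no hydrogen in the reactant. Besides S7, it is bonded to a sulfonyl group, whose sulfur carries a methylene linked to a methyl ester. The two carbons leave as ethene, `[CH2:6]=[CH2:1]`, in which C6-C1 rises to a double bond. The other product is `COC(=O)CS(=O)(=O)[NH:5][S:7]C`, in which N5-S7 drops to a single bond: N5 now bears the former H6 beside its sulfonyl group and S7, and S7 bears N5 and the methyl group alone.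

Both barriers are electronic energies in the gas phase, counted from the reactant at its lowest located minimum, on geometries from B3LYP-D3(BJ)/def2-SVP. At M06-2X/def2-TZVP this step's barrier is 35.1 kcal/mol, at ωB97M-V/def2-TZVP 36.5 kcal/mol: a move by +1.4 kcal/mol. Of its class 95 steps are computed alike: for them that move has a median of +1.2 kcal/mol, and eight of ten lie between +0.8 kcal/mol and +1.6 kcal/mol: this step lies inside that span. Add the class's median to a barrier at M06-2X/def2-TZVP: in eight of ten or more of these steps the sum lay within 0.4 kcal/mol of the barrier at ωB97M-V/def2-TZVP; on a next step of the class allow for as much. Before anything is added, this step's two barriers stand 1.4 kcal/mol apart; with the median added the sum reads 36.3 kcal/mol and misses by 0.2 kcal/mol: within the allowance. The 95 steps counted include this step.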